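`C/[CH:9]=[N+:5](/C)[O-:2].C[C:8]#[C:1]C=O`

Take five atoms and walk round them: C9, N5, O2, C8, C1, and back to C9. These are the atoms of the ring in which the bonds change, and you will meet them again and again today. Here is the step as drawn, with those labels on it: `C/[CH:9]=[N+:5](/C)[O-:2].C[C:8]#[C:1]C=O>>C[C@H:9]1[N:5](C)[O:2][C:8](C)=[C:1]1C=O`. The step drawn here, read from left to right, is a 1,3-dipolar cycloaddition of a nitrone to an alkyne.

Now read the structures, as you can with a pencil alone. In the first molecule, C9 carries a methyl group and a hydrogen and is doubly bonded to N5. N5 carries a second methyl group and the formal positive charge, and it is joined to O2, which carries the formal negative charge. In the other molecule, C8 and C1 are joined by a triple bond; C8 carries a methyl group and C1 carries the formyl group.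

What has to happen? Two bonds form, C9-C1 and O2-C8, and a five-membered ring closes. What else changes in the drawing? C9-N5 drops to a single bond, and C1-C8 drops to a double bond. In the drawn product, N5 and O2 carry no formal charge.

The drawing leaves three things open: the height of the path, the place of its top, and the progress of the bonds there. Those are for the calculation. Unless something else is named, barriers are counted from the complex of the two partners and given in electronic energy, in the gas phase, at B3LYP-D3(BJ)/def2-SVP. By bond order is meant the Wiberg bond order in the IAO basis.

Put your finger on C9-C1 and O2-C8, the two bonds to be made. At 3% of the stretch of the path in which the bonds change, the electronic energy at B3LYP-D3(BJ)/def2-SVP in the gas phase is 4.2 kcal/mol above the complex of the two partners, with C9-C1 at 2.85 Å (bond order 0.03), O2-C8 at 2.40 Å (0.09).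

Where does the transition state lie? The transition state lies at 41% of the stretch of the path in which the bonds change. How high does it stand? In the calculation, the climb comes out as a 12.9 kcal/mol barrier above the complex of the two partners, in electronic energy at B3LYP-D3(BJ)/def2-SVP in the gas phase. Beside it stands a 14.8 kcal/mol barrier above the complex of the two partners, in electronic energy at ωB97M-V/def2-TZVP//B3LYP-D3(BJ)/def2-SVP in the gas phase. And how far have the bond changes come at that saddle point? Judged by how far the bond changes have come at the transition state, 32% on average (under 40% early, over 60% late), the transition state is early; the per cent of the stretch says where it lies on the way, which is another measure. As for the shape of the whole path, the path runs in one stage.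

Cross now to the other side of the transition state, and look again at C9-C1 and O2-C8. At 97% of the stretch of the path in which the bonds change, the electronic energy at B3LYP-D3(BJ)/def2-SVP in the gas phase is 31.9 kcal/mol below the complex of the two partners, with C9-C1 at 1.54 Å (bond order 0.94), O2-C8 at 1.38 Å (1.04). At 97% of that stretch the path is not yet at its end: the energy there lies 15.4 kcal/mol above the minimum at the product end of the path. The calculation gives a -47.3 kcal/mol reaction energy between the minima at the two ends of the path, in electronic energy at B3LYP-D3(BJ)/def2-SVP in the gas phase.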